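Start with what you can read off the two structures. The first molecule is `CC[C:6]#[N+:9][CH2-:8]`. C6 carries an ethyl group and is triply bonded to N9, and N9 bears the formal positive charge. N9 is also joined to C8, a methylene end that bears the formal negative charge. The second molecule is `C[C:2]#[C:4]c1ccc(Br)cc1`. Here C2 carries a methyl group, C4 carries a bromophenyl group, and C2 and C4 are linked by a triple bond. You have two different groups at the two ends of that triple bond, and in the first molecule an ethyl group at one end of the chain with only hydrogens at the other.

Now put the two side by side, as the step is drawn: `CC[C:6]#[N+:9][CH2-:8].C[C:2]#[C:4]c1ccc(Br)cc1>>CC[C:6]1=[N:9][CH2:8][C:4](c2ccc(Br)cc2)=[C:2]1C`. As drawn, from left to right, this step is a 1,3-dipolar cycloaddition of a nitrile ylide to an alkyne.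

Read the two sides against each other and you see what must change. Two bonds form, C6-C2 and C8-C4. The product, `CC[C:6]1=[N:9][CH2:8][C:4](c2ccc(Br)cc2)=[C:2]1C`, holds a five-membered ring. Walk round that ring and you meet C6, N9, C8, C4 and C2 in turn. The ethyl group stays on C6, the methyl group on C2 and the bromophenyl group on C4. The triple bond between C2 and C4 is drawn as a double bond in the product, and C6 and N9 are drawn doubly bonded.

Two conventions come in here. The setting, unless another is named: electronic energy, B3LYP-D3(BJ)/def2-SVP, the gas phase, with a barrier measured from the complex of the two partners. Bond orders are Wiberg bond orders in the IAO basis.

The path has a single stage. The bonds to look at are C6-C2 and C8-C4. Computed along the way, the point at 24% of the stretch of the path in which the bonds change has an electronic energy at B3LYP-D3(BJ)/def2-SVP in the gas phase of 13.1 kcal/mol above the complex of the two partners, with 2.39 Å for C6-C2 (bond order 0.19), 2.67 Å for C8-C4 (0.13).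

Where does the transition state lie? The transition state lies at 29% of the stretch of the path in which the bonds change. How high does it stand? The calculation gives a 13.2 kcal/mol barrier at B3LYP-D3(BJ)/def2-SVP in the gas phase, in electronic energy, above the complex of the two partners. Beside that barrier stands a 14.8 kcal/mol barrier at ωB97M-V/def2-TZVP//B3LYP-D3(BJ)/def2-SVP in the gas phase, in electronic energy, above the complex of the two partners. How far have the two forming bonds come at that point? The two forming bonds have made 19% of their change in bond order at the transition state, on average: by that measure (under 40% early, over 60% late) it is early; where it lies on the way, in per cent of the stretch, is another measure.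

Now take the product side of the transition state and look again at C6-C2 and C8-C4. The point at 97% of the stretch of the path in which the bonds change has an electronic energy at B3LYP-D3(BJ)/def2-SVP in the gas phase of 56.8 kcal/mol below the complex of the two partners, with 1.63 Å for C6-C2 (bond order 0.99), 1.61 Å for C8-C4 (0.95). The path goes on beyond the point at 97% of that stretch: the energy there is still 26.8 kcal/mol above the minimum at the product end of the path. For the whole step, the calculation finds a -83.6 kcal/mol reaction energy at B3LYP-D3(BJ)/def2-SVP in the gas phase, in electronic energy, between the minima at the two ends of the path.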